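`C[B:8](C)[C@H:3]1[CH:9]=[CH:7][CH:5]=[C:1]1Br>>C[B:8](C)[C@@H:9]1[CH:3]=[C:1](Br)[CH:5]=[CH:7]1`

`CCC[C:1]1=[CH:5][CH:7]=[CH:9][C@@H:3]1[B:8](C)C>>CCC[C:1]1=[CH:3][C@@H:9]([B:8](C)C)[CH:7]=[CH:5]1`

Each of the two reactions drawn here, read from left to right, is a [1,5]-sigmatropic shift of a boryl group around a cyclopentadiene ring.

What stays the same in both: a cyclopentadiene ring of five carbons, one of them saturated, with a dimethylboryl group on that saturated carbon. In the bromo member and the propyl member alike, that carbon is C3, its ring neighbours are C1 and C9, and the drawn double bonds lie between C1 and C5 and between C7 and C9. The boron is B8. B8-C9 forms and B8-C3 breaks. Around the ring, C3-C1 rises to a double bond, C7-C5 rises to a double bond, C9-C7 drops to a single bond and C5-C1 drops to a single bond. The one thing changed is the group on C1: a bromine atom in the bromo member, a propyl chain in the propyl member. C1 is bonded directly to C3, which puts that group next to the atom losing boron; neither B8-C9 nor B8-C3 ends on C1. Each product is again a cyclopentadiene, now with the dimethylboryl group on C9 as the saturated carbon and double bonds between C3 and C1 and between C5 and C7. C3 stands between C1 and the boron-bearing carbon there.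

For either member a barrier is the height above the reactant at its lowest located minimum; both kinds of energy rest on the geometries computed at B3LYP-D3(BJ)/def2-SVP, and the harmonic frequencies are computed there too; all barriers here come from one level, B3LYP-D3(BJ)/def2-SVP, in the gas phase; gaps of 1.0 kcal/mol or less are left uncalled; the free energies are for 298.15 K, each molecule taken as an ideal gas at 1 atm.

The bromo member comes to a barrier of 4.7 kcal/mol in electronic energy, the propyl member to one of 3.6 kcal/mol; between the two lies a gap of 1.1 kcal/mol, the propyl member being the lower.

For the bromo member the barrier in free energy is 5.5 kcal/mol, for the propyl member it is 4.3 kcal/mol, a gap of 1.2 kcal/mol with the propyl member as the lower.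

The change from electronic energy to free energy moves the bromo member's barrier by +0.8 kcal/mol and the propyl member's by +0.7 kcal/mol; the propyl member's barrier less the bromo member's makes a gap of -1.1 kcal/mol before the change and of -1.2 kcal/mol after, a move of 0.1 kcal/mol.

With 71 pairs of 53 reactions of this class counted, a gap moves by 0.3 kcal/mol in the median where a barrier moves by 0.6 kcal/mol (sizes alone), and by 0.7 kcal/mol or less in eight pairs of ten; of the 45 pairs whose gap is called in electronic energy, the order in free energy is the same in 36, the reverse in none and too close to call in 9; the count takes in this pair too.

When a further pair of the class is taken up, take the gap in electronic energy as the estimate of the gap in free energy, usually to within 0.7 kcal/mol; the barriers themselves move at least twice as far: 0.6 kcal/mol in the median against 0.3 kcal/mol; these numbers are on the change of the kind of energy alone, not on how true the harmonic treatment is.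

Worked on this pair: a move of 0.1 kcal/mol, within the allowance of 0.7 kcal/mol; the propyl member has the lower barrier in electronic energy and in free energy alike: the order holds.

How often such an estimate holds was counted on some computed cases of the class; for further cases it may hold less often.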